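The question: for the reaction `CC(=O)OC[C@:7]1([Cl:4])[N:9]=[N:2]1>>CC(=O)OC[C:7][Cl:4].[N:9]#[N:2]`, which bonds change between the labelled atoms, what stands at those atoms, and what barrier does the calculation give for the step? As drawn, from left to right, this step is a loss of dinitrogen from a diazirine to a carbene.

C7-N9 and C7-N2 are the two bonds that have to be broken, and between the labelled atoms no new bond has to be made. N9-N2 is present in the reactant as a double bond, and it rises to a triple bond. C7-Cl4 is drawn as a single bond on both sides of the arrow.

In the reactant `CC(=O)OC[C:7]1([Cl:4])[N:9]=[N:2]1`, C7, N9 and N2 make up a three-membered ring, with the double bond between the two nitrogen atoms. Each nitrogen atom is bonded to C7 and to the other nitrogen atom and carries no further substituent. C7 holds four single bonds: two to the ring nitrogen atoms, one to Cl4 and one to a methylene carbon outside the ring. That methylene carbon is joined to the oxygen of an acetate ester, whose carbonyl carbon bears a methyl group. None of the bonds of the ester group changes in this step. All atoms are drawn without formal charge in the reactant and in both products.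

With the ring gone, N9 and N2 leave as `N#N`, two atoms joined by the triple bond. The other product, `CC(=O)OC[C:7][Cl:4]`, has C7 bonded to just two atoms, Cl4 and the methylene carbon.

Geometries from B3LYP-D3(BJ)/def2-SVP; on them electronic energies in the gas phase, barriers from the reactant at its lowest located minimum. Between B3LYP-D3(BJ)/def2-SVP and ωB97M-V/def2-TZVP this step's barrier moves by +0.3 kcal/mol: from 31.8 kcal/mol to 32.1 kcal/mol. The class's own record, 56 steps computed alike: a median move of +1.3 kcal/mol, eight of ten from -0.2 kcal/mol to +2.7 kcal/mol: this step lies inside that span. A next step of this class computed alike: its barrier at B3LYP-D3(BJ)/def2-SVP plus the class's median, give or take 1.5 kcal/mol, is what to expect at ωB97M-V/def2-TZVP: it held in eight of ten or more of these steps. For this step too the sum came within the allowance: 33.1 kcal/mol, 1.0 kcal/mol from its barrier at ωB97M-V/def2-TZVP; taken as it is, the barrier at B3LYP-D3(BJ)/def2-SVP misses that at ωB97M-V/def2-TZVP by 0.3 kcal/mol; this step is itself among the 56 steps counted.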